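`CO[c:9]1o[cH:5][cH:8][cH:2]1.N#C[C:1](C#N)=[CH2:7]`

Two bonds have to be made: C9-C7 forms and C5-C1 forms. No bond has to be broken outright. I start from `CO[c:9]1o[cH:5][cH:8][cH:2]1` and `N#C[C:1](C#N)=[CH2:7]` and aim at `CO[C@:9]12O[C@H:5]([CH:8]=[CH:2]1)[C:1](C#N)(C#N)[CH2:7]2`.

I read the furan ring as drawn. C9 carries the methoxy group and sits next to the ring oxygen. C5 sits on the other side of that oxygen. Between them run C2 and C8. In the alkene, C1 carries both cyano groups and C7 is the methylene end.

Now the bookkeeping. C9-C2 drops to a single bond. C8-C5 drops to a single bond. C2-C8 rises to a double bond. C7-C1 drops to a single bond. The oxygen stays bonded to C9 and C5, so it ends up as a bridge in the product.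

At the saddle point the reacting atoms form a ring of six atoms: C9, C2, C8, C5, C1, C7. I commit to that picture and move on.

How high is the climb? Before any energy, the convention: barriers are counted from the separated molecules; unless something else is named they are given in electronic energy, in the gas phase, at B3LYP-D3(BJ)/def2-SVP. The geometry's own level yields a barrier in electronic energy above the separated molecules at B3LYP-D3(BJ)/def2-SVP in the gas phase that comes to 7.5 kcal/mol. Across the step it yields a -11.3 kcal/mol reaction energy in electronic energy between the separate, relaxed molecules of the two sides at B3LYP-D3(BJ)/def2-SVP in the gas phase.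

What do the other levels say, as single points on these optimised structures? I take them by name, one at a time.

I begin with the single point that delivers a barrier in electronic energy above the separated molecules at M06-2X/6-31G(d)//B3LYP-D3(BJ)/def2-SVP in the gas phase that comes to 8.4 kcal/mol. As for the shift, going from B3LYP-D3(BJ)/def2-SVP to M06-2X/6-31G(d)//B3LYP-D3(BJ)/def2-SVP, in electronic energy in the gas phase, moves the barrier, counted from the separated molecules, by 0.9 kcal/mol, which counts as about the same. The reaction energy here is a -18.4 kcal/mol reaction energy in electronic energy between the separate, relaxed molecules of the two sides at M06-2X/6-31G(d)//B3LYP-D3(BJ)/def2-SVP in the gas phase.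

Next I find a barrier in electronic energy above the separated molecules at PBE0-D3(BJ)/def2-SVP//B3LYP-D3(BJ)/def2-SVP in the gas phase that comes to 3.9 kcal/mol. Against the starting value, going from B3LYP-D3(BJ)/def2-SVP to PBE0-D3(BJ)/def2-SVP//B3LYP-D3(BJ)/def2-SVP, in electronic energy in the gas phase, lowers the barrier, counted from the separated molecules, by 3.6 kcal/mol. Alongside it stands a -20.1 kcal/mol reaction energy in electronic energy between the separate, relaxed molecules of the two sides at PBE0-D3(BJ)/def2-SVP//B3LYP-D3(BJ)/def2-SVP in the gas phase.

Then the two levels with the other basis set. One of them has a barrier in electronic energy above the separated molecules at ωB97X-D/def2-TZVP//B3LYP-D3(BJ)/def2-SVP in the gas phase that comes to 13.5 kcal/mol. In terms of the shift, going from B3LYP-D3(BJ)/def2-SVP to ωB97X-D/def2-TZVP//B3LYP-D3(BJ)/def2-SVP, in electronic energy in the gas phase, raises the barrier, counted from the separated molecules, by 6.1 kcal/mol. With it comes a -13.3 kcal/mol reaction energy in electronic energy between the separate, relaxed molecules of the two sides at ωB97X-D/def2-TZVP//B3LYP-D3(BJ)/def2-SVP in the gas phase.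

The remaining single point returns a barrier in electronic energy above the separated molecules at ωB97M-V/def2-TZVP//B3LYP-D3(BJ)/def2-SVP in the gas phase that comes to 11.8 kcal/mol. Its reaction energy is a -17.4 kcal/mol reaction energy in electronic energy between the separate, relaxed molecules of the two sides at ωB97M-V/def2-TZVP//B3LYP-D3(BJ)/def2-SVP in the gas phase. For the barrier, going from B3LYP-D3(BJ)/def2-SVP to ωB97M-V/def2-TZVP//B3LYP-D3(BJ)/def2-SVP, in electronic energy in the gas phase, raises the barrier, counted from the separated molecules, by 4.3 kcal/mol.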